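`C[SiH:3](C)[C@H:1]1[CH:8]=[CH:9][CH:4]=[C:5]1C(F)(F)F`

The question is how high the barrier of this step stands, and what number it takes in each kind of energy.

In the reactant, C1 bears a hydrogen and the dimethylsilyl group, attached through Si3, and its ring neighbour C5 bears the trifluoromethyl group. The ring of the reactant has five atoms, all of them carbon. The reaction as drawn is `C[SiH:3](C)[C@H:1]1[CH:8]=[CH:9][CH:4]=[C:5]1C(F)(F)F>>C[SiH:3](C)[C@@:5]1(C(F)(F)F)[CH:1]=[CH:8][CH:9]=[CH:4]1`. Reading across the arrow, Si3 leaves C1 and ends up on C5, which then bears both groups, while C1 keeps its hydrogen. Si3-C5 forms and Si3-C1 breaks. C1-C8 rises to a double bond and C4-C9 rises to a double bond; C5-C4 drops to a single bond and C9-C8 drops to a single bond. The step drawn here, read from left to right, is a [1,5]-sigmatropic shift of a silyl group around a cyclopentadiene ring.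

How high does the saddle point stand above the reactant? Does that number stay put from one kind of energy to the next? Energies are given in electronic energy at ωB97M-V/def2-TZVP//B3LYP-D3(BJ)/def2-SVP in the gas phase, unless something else is named, and a barrier is counted from the reactant at its lowest located minimum.

The starting figure for this step is a barrier in electronic energy above the reactant at its lowest located minimum at ωB97M-V/def2-TZVP//B3LYP-D3(BJ)/def2-SVP in the gas phase that comes to 14.1 kcal/mol. Zero-point energy comes next, and the step then has a barrier in electronic energy with zero-point energy above the reactant at its lowest located minimum at ωB97M-V/def2-TZVP//B3LYP-D3(BJ)/def2-SVP in the gas phase that comes to 13.9 kcal/mol. As a shift, going from electronic energy to electronic energy with zero-point energy at B3LYP-D3(BJ)/def2-SVP in the gas phase moves the barrier, counted from the reactant at its lowest located minimum, by 0.2 kcal/mol, which counts as about the same.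

The enthalpy of activation is the enthalpy of the transition state minus that of the reactant, which is the electronic difference with zero-point and thermal energy included. For this step the calculation has a barrier in enthalpy above the reactant at its lowest located minimum at ωB97M-V/def2-TZVP//B3LYP-D3(BJ)/def2-SVP in the gas phase that comes to 13.4 kcal/mol. Beside that barrier, going from electronic energy to enthalpy at B3LYP-D3(BJ)/def2-SVP in the gas phase moves the barrier, counted from the reactant at its lowest located minimum, by 0.7 kcal/mol, which counts as about the same.

Free energy is the next kind, and here the step shows a barrier in free energy (harmonic, 1 atm) above the reactant at its lowest located minimum at ωB97M-V/def2-TZVP//B3LYP-D3(BJ)/def2-SVP in the gas phase that comes to 15.0 kcal/mol. Next to it, going from electronic energy to free energy (harmonic, 1 atm) at B3LYP-D3(BJ)/def2-SVP in the gas phase moves the barrier, counted from the reactant at its lowest located minimum, by 0.9 kcal/mol, which counts as about the same.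

The treatment of the low modes is the next thing to vary. With it the calculation arrives at a barrier in free energy (low modes after Grimme, 1 atm) above the reactant at its lowest located minimum at ωB97M-V/def2-TZVP//B3LYP-D3(BJ)/def2-SVP in the gas phase that comes to 14.6 kcal/mol. Seen as a shift, going from electronic energy to free energy (low modes after Grimme, 1 atm) at B3LYP-D3(BJ)/def2-SVP in the gas phase moves the barrier, counted from the reactant at its lowest located minimum, by 0.5 kcal/mol, which counts as about the same.

The final variable is the standard state. With harmonic modes the step has a barrier in free energy (harmonic, 1 M) above the reactant at its lowest located minimum at ωB97M-V/def2-TZVP//B3LYP-D3(BJ)/def2-SVP in the gas phase that comes to 15.0 kcal/mol. With the other treatment of the low modes it has a barrier in free energy (low modes after Grimme, 1 M) above the reactant at its lowest located minimum at ωB97M-V/def2-TZVP//B3LYP-D3(BJ)/def2-SVP in the gas phase that comes to 14.6 kcal/mol.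

Where does the step lead? The step ends with a reaction energy in electronic energy between the minima at the two ends of the path at ωB97M-V/def2-TZVP//B3LYP-D3(BJ)/def2-SVP in the gas phase that comes to 1.4 kcal/mol. The path also shows a reaction energy in electronic energy between the minima at the two ends of the path at B3LYP-D3(BJ)/def2-SVP in the gas phase that comes to 2.3 kcal/mol.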